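`COC(OC)[C:6]1=[CH:2][CH2:1][S:9](=O)(=O)[CH2:4][CH:5]=[CH:8]1`

C1-S9 and C4-S9 are the two bonds at stake in `COC(OC)[C:6]1=[CH:2][CH2:1][S:9](=O)(=O)[CH2:4][CH:5]=[CH:8]1>>COC(OC)/[C:6]([CH:2]=[CH2:1])=[CH:8]/[CH:5]=[CH2:4].O=[S:9]=O`.

As drawn, from left to right, this step is a cheletropic loss of sulfur dioxide from a 2,7-dihydrothiepine 1,1-dioxide to a hexa-1,3,5-triene whose middle double bond is cis along the chain.

What stands at these atoms in the reactant? The seven-membered ring runs through C6, C2, C1, S9, C4, C5 and C8. S9 bears two doubly bonded oxygens and is joined to the methylene carbons C1 and C4. C6 bears the dimethoxymethyl group, while C2, C5 and C8 each carry one hydrogen. The ring's two double bonds are C2-C6 and C8-C5.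

Which bonds are lost, and which are made? C1-S9 and C4-S9 break, and no bond forms between atoms that were unconnected in the reactant. S9 departs with its two oxygens as sulfur dioxide.

What happens to the carbon framework? C1-C2 rises to a double bond, and C5-C4 rises to a double bond. C2-C6 drops to a single bond, C8-C5 drops to a single bond, and C6-C8 rises to a double bond. The ring is gone, and C1 and C4 are now the methylene ends of an open chain.

Geometries from B3LYP-D3(BJ)/def2-SVP; on them electronic energies in the gas phase, barriers from the reactant at its lowest located minimum. +16.8 kcal/mol: by so much this step's barrier moves from B3LYP-D3(BJ)/def2-SVP, 20.3 kcal/mol, to ωB97M-V/def2-TZVP, 37.1 kcal/mol. Computed alike, 137 steps of its class show a median move of +16.9 kcal/mol; eight of ten are found in the span from +16.2 kcal/mol to +17.3 kcal/mol: this step lies inside that span. The rule to carry over to a next step of this class computed alike: barrier at B3LYP-D3(BJ)/def2-SVP plus the class's median gives the barrier at ωB97M-V/def2-TZVP, within 0.7 kcal/mol for eight of ten or more of the steps counted. If nothing is added, this step's barrier at B3LYP-D3(BJ)/def2-SVP is 16.8 kcal/mol off the one at ωB97M-V/def2-TZVP; the sum with the median, 37.2 kcal/mol, is 0.1 kcal/mol off, within the allowance. This step is one of the 137 steps counted.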